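`[BH3-:9][NH3+:7].COC[C:8](c1ccc(Br)cc1)=[O:3]`

C8 is a carbonyl carbon, double-bonded to O3, and neither atom carries a hydrogen as drawn. Two groups stand on C8: a phenyl ring with bromine para to C8, and a methylene group that leads on to a methoxy group. The ether oxygen of that arm stands two bonds away from C8.

What is the other molecule? It is ammonia borane. B9 carries three hydrogens, among them H9, and N7 carries three hydrogens, among them H7. The two atoms are bonded to each other, with a formal negative charge on B9 and a formal positive charge on N7.

Where do these hydrogens end up? The labelled reaction is `[BH3-:9][NH3+:7].COC[C:8](c1ccc(Br)cc1)=[O:3]>>[BH2:9][NH2:7].COC[C@H:8](c1ccc(Br)cc1)[OH:3]`. On the right-hand side the former H9 stands on C8 and the former H7 stands on O3. One hydrogen passes from boron to the carbonyl carbon, and one passes from nitrogen to the carbonyl oxygen.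

Which bonds have to open and close for this? B9-H9 breaks at boron and H7-N7 breaks at nitrogen. H9-C8 forms at the carbonyl carbon and H7-O3 forms at the carbonyl oxygen. C8-O3 drops to a single bond.

What becomes of the ketone? It turns into the secondary alcohol `COC[C@@H:8]([OH:3])c1ccc(Br)cc1`. C8 now bears four different substituents: the former H9, the hydroxyl oxygen O3, the bromine-bearing ring and the methoxymethyl arm. The product is drawn with one defined configuration at C8.

And what remains of the ammonia borane? B9 and N7 keep two hydrogens each and stay joined in `BN`, and the formal charges are gone. All these changes belong to one step, and that step has one saddle point.

Each number in a solvent rests on single points at the gas-phase geometries, in electronic energy at B3LYP-D3(BJ)/def2-SVP, and is set against the gas phase; the barrier is counted from the complex of the two partners; up to 0.5 kcal/mol counts as about the same.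

The calculation finds a barrier of 14.9 kcal/mol in the gas phase.

Acetonitrile raises the barrier by 2.0 kcal/mol in the conductor-like model and raises it by 3.6 kcal/mol in SMD.

Toluene raises the barrier by 1.1 kcal/mol in the conductor-like model and raises it by 1.8 kcal/mol in SMD.

Of the two solvents in the conductor-like model, acetonitrile gives the higher barrier, by 0.9 kcal/mol.

Charges are IAO charges.

The named atoms are the carbonyl carbon C8, the carbonyl oxygen O3, the boron B9, the nitrogen N7 and the hydrogens H9 and H7: H7-O3 and H9-C8 form, H7-N7 and B9-H9 break, and C8-O3 drops to a single bond.

Signs aside, the named atoms bear about as much charge at the transition state as at the reactant end of the path.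

In every 100 steps computed alike whose named atoms bear about as much charge, signs aside, at the transition state, acetonitrile in the conductor-like model lowers the barrier in 46, raises it in 18 and leaves it about the same in 36: this step belongs to the 18 with the higher barrier; in SMD acetonitrile raises this step's barrier.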